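A: Here is `c1c(N(C)C)ccc2c1n[c:4]([c:7]([cH:8]2)-[c:6]1[cH:3]c(cc[c:1]1[Cl:5])Cl)[NH2:2]`, molecule A. From the dimethylamino group I walk across a benzene ring, through the ring fusion into the pyridine ring, past its nitrogen to C4, and on to C7. That atom is bonded to C6 of a benzene ring carrying two chlorines.

B: And here is `n1(C(C)(C)C)cc(C(=O)O)c(c2c1[cH:14][c:18]([c:12]([F:11])c2)-[c:15]1[c:16](ccc[cH:17]1)Cl)=O`, molecule B. From the tert-butyl group on the ring nitrogen I pass the carboxylic acid and the ketone, cross the ring fusion into the benzene ring, and arrive at C18. It is bonded to C15 of a benzene ring carrying one chlorine.

A: The step, each time, is a rotation around the bond linking two aromatic rings, through the flat form.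

B: Alike, then: each axis joins a fused pair of six-membered rings to a chlorine-bearing benzene ring. They part in one respect: C7 belongs to the ring with the nitrogen, while C18 belongs to the all-carbon ring.

A: The neural network potential OrbMol v2 produced both geometries and energies.

B: What stands beside each axis?

A: Of the four atoms beside the axis of molecule A, C4 bears an amino group, C8 bears a hydrogen, C1 bears a chlorine and C3 bears a hydrogen. Of the four atoms beside the axis of molecule B, C12 bears a fluorine, C14 bears a hydrogen, C16 bears a chlorine and C17 bears a hydrogen.

B: And what meets what in the passage?

A: In the flat form of molecule A C1 lines up with C8, and C3 with C4. Going through the plane brings C12 of molecule B past C17 and C14 past C16.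

B: How far does the first one turn?

A: The twist about C6-C7 of molecule A is about 65° before the turn, 7° in the transition structure and about 75° after the turn. At the transition state the torsion angle C1-C6-C7-C4 of molecule A comes to 172°.

B: Which atoms meet at its saddle point?

A: On the edge where C1 of molecule A faces C8, the closest contact at the saddle point is Cl5···H8 at 2.26 Å. At the transition state, where C3 of molecule A meets C4, H3···H2 is down to 1.83 Å.

B: And the frame around the axis?

A: C6-C7 of molecule A reads 1.50 Å at the saddle point, against 1.49 Å before the turn and 1.49 Å after the turn. The angle C6-C7-C8 of molecule A stays at 122° throughout.

B: The potential approximates ωB97M-V with def2-TZVPD.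

A: How does the second one travel?

B: The twist about C18-C15 of molecule B goes from about 60° before the turn to 0° at the saddle and to about 60° after the turn. On the edge where C12 of molecule B faces C17, the closest contact at the transition state is F11···H17 at 1.90 Å.

A: Now the energies.

B: Gas-phase electronic energy is meant, measured from the first minimum.

A: We find a climb of 16.2 kcal/mol to the saddle point for molecule A.

B: A single starting conformer stands behind each barrier.

A: The end minus the start of molecule A is 0.4 kcal/mol, too little to call one the lower. Beside it we find a 10.9 kcal/mol barrier for molecule B. The end minus the start of molecule B comes to 0.0 kcal/mol, and the two count as level.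

B: One saddle point was computed in each molecule, and others may exist.

A: Set the two side by side.

B: Molecule B passes over a barrier 5.3 kcal/mol lower than that of molecule A.

A: One caution goes with that comparison.

B: These molecules differ in more than the groups beside the axis.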